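Groups at the reacting atoms, straight from the drawing: `[CH3:6][OH:7].C/[N:8]=[CH:1]/CCC#N>>[CH2:6]=[O:7].C[NH:8][CH2:1]CCC#N`. The step drawn here, read from left to right, is an uncatalysed transfer of two hydrogens from an alcohol to an imine. The alcohol is methanol, `[CH3:6][OH:7]`: C6 is its methyl carbon, with H6 and two further hydrogens, and it is bonded to O7, which carries H7. The imine is `C/[N:8]=[CH:1]/CCC#N`: N8 carries a methyl group, and C1, double-bonded to N8, carries one hydrogen and a chain of two methylene groups ending in a cyano group. The right side holds formaldehyde, `[CH2:6]=[O:7]`, and the amine `C[NH:8][CH2:1]CCC#N`, where N8 carries the methyl group and C1 is a methylene carbon at the head of the chain. New on the product side are H6-C1 and H7-N8. Gone are H6-C6 and O7-H7. C6-O7 rises to a double bond, and C1-N8 drops to a single bond.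

Reaction energies are differences between the separate, relaxed molecules of the two sides; both levels are run on one set of geometries, from B3LYP-D3(BJ)/def2-SVP; the comparison is of electronic energies in the gas phase. This step's reaction energy reads 1.6 kcal/mol at M06-2X/def2-TZVP and 0.3 kcal/mol at ωB97M-V/def2-TZVP, a shift of -1.3 kcal/mol. For this class (168 counted steps), the same change of level shifts the reaction energy by -1.2 kcal/mol in the median, by -1.6 kcal/mol to -0.9 kcal/mol in eight of ten; this step is among those counted and lies inside that span. For a further step in this class, the class's rule gives its reaction energy at ωB97M-V/def2-TZVP as the one at M06-2X/def2-TZVP less 1.2 kcal/mol, usually to within 0.4 kcal/mol, that span's farthest reach from its median; that margin is on the change of level alone. For this step the rule yields 1.6 kcal/mol less 1.2 kcal/mol, that is 0.4 kcal/mol, against 0.3 kcal/mol at ωB97M-V/def2-TZVP; 0.1 kcal/mol apart, inside the margin.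

How often such an estimate holds was counted on some computed cases of the class; for further cases it may hold less often.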